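I begin with what is drawn. The reactant is `C[N:3](O)[C:8](=[O:4])[CH2:6][C:7](N)=O`. N3 carries a methyl group and a hydroxyl group, and it is bonded to the carbonyl carbon C8. C8 bears O4 and is bonded to the methylene carbon C6. C6 is bonded to C7, the carbon of a primary amide group. So the chain runs N3, C8, C6, C7.

Now the products, `[O:4]=[C:8]=[CH2:6]` and `C[N:3](O)[C:7](N)=O`. C7 sits on N3 there, so N3-C7 forms. C6-C7 breaks. N3-C8 breaks. C6-C8 rises to a double bond. I commit to that list. The reacting atoms N3, C8, C6 and C7 close a ring of four atoms at the transition state.

What would one expect from the structures alone? The forecaster reasoned that a four-centre step has poor orbital overlap. It reasoned that a carbon-carbon bond and an amide carbon-nitrogen bond must both give, so the barrier should be large. The forecaster thought that the empty pi orbital on C7 could accept the lone pair of N3. It thought that the hydroxyl group would make N3 a better nucleophile and leaving group, so the barrier should stay under the worst four-centre cases. The forecaster pictured C7 swinging across the ring, so C6-C7 should be strongly stretched. It expected N3-C7 to be held short by the tight ring. The forecaster inferred that such a stretched carbon-carbon bond would have lost the greater part of its order, while the new contact would have won only a small fraction.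

Bond orders (Wiberg, IAO basis) and IAO charges are ours, at B3LYP-D3(BJ)/def2-SVP on the geometries of the RGD1 data set. The saddle point and the energies are that set's own: electronic energies at B3LYP-D3/TZVP in the gas phase, each side as the set optimised it, each molecule on its own. The set assigned the saddle point to this reaction with a trained classifier, and it reports no path followed from it at a DFT level.

I look at the geometry of the ring. The saddle point shows lengths of 1.85 Å for N3-C7 and 2.11 Å for C6-C7 and 1.53 Å for N3-C8 at the transition state. On the new bond: the forecast of 1.95 Å for N3-C7 is 0.10 Å longer than the calculated value and counts as a hit. The forecast of 2.15 Å for C6-C7 is 0.04 Å longer than the calculated value and counts as a hit.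

How far has each bond come? I turn to the bond orders and find a bond order of 0.45 for N3-C7 and a bond order of 0.38 for C6-C7. Now the comparison of these two bonds. The forecast that C6-C7 would be further along than N3-C7 at the transition state holds: at the transition state, C6-C7 is further along than N3-C7; by the shares of their change, 60% for C6-C7 and 41% for N3-C7. The third bond is N3-C8, and here N3-C8 has made 35% of its change in bond order. Between the two breaking bonds, C6-C7 is further along than N3-C8 at the transition state. What does the ketene fragment look like there? It has a bond order of 1.28 for C6-C8 at the transition state and a bond order of 1.68 for C8-O4. Over the whole ring, the three forming and breaking bonds have made 45% of their change in bond order on average, and the transition state is central.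

Only now the energies. How high is the climb? The calculation gives a barrier above the reactant that comes to 66.0 kcal/mol. As for the height, the blind forecast of 75.0 kcal/mol for the barrier lies 9.0 kcal/mol over the calculated value. The two sides differ by a 33.4 kcal/mol reaction energy. For the way back I note a 32.5 kcal/mol reverse barrier above the separate products.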